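The question is which bonds change between the substrate and the allyl bromide, and how high the barrier for that step is. In the reaction as drawn, `C1NCCC(c2onc(c2Cc2ccc3c(cccc3)c2)[O-:5])C1.[CH2:1]([Br:2])C=C>>c1c2c(cccc2)cc(Cc2c(C3CCNCC3)onc2[O:5][CH2:1]C=C)c1.[Br-:2]`, O5 carries the formal negative charge and is bonded to a ring carbon. The neighbours of that carbon are the ring nitrogen and the ring carbon that bears the naphthylmethyl group. That ring has five atoms, with its nitrogen and oxygen bonded to each other, and its remaining carbon bears a piperidine ring. The piperidine nitrogen is neutral, and the drawn change leaves it untouched. On the other side, C1 is a methylene carbon that carries Br2 and stands next to a vinyl group. Comparing the two sides of the arrow, O5-C1 forms, C1-Br2 breaks, and Br2 appears as bromide. No other bond changes in the drawing. The change drawn is a displacement of halide from an alkyl halide by an aryloxide.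

How long are the two bonds at the saddle point, compared with the drawn bonds on either side? As yardsticks, the calculation returns a C1-Br2 distance of 1.98 Å at the start of the path and an O5-C1 distance of 1.45 Å at the end of the path. The saddle point itself shows lengths of 2.10 Å for O5-C1 and 2.44 Å for C1-Br2 at the saddle point. For the next two questions, Wiberg bond orders and charges were taken from GFN2-xTB. What are the bond orders of the two changing bonds? The computed structure shows a bond order of 0.29 for O5-C1 at the transition state and a bond order of 0.49 for C1-Br2. Which partner gives electrons? The substrate has given up charge at the transition state, and the allyl bromide has taken up charge at the transition state.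

How high is the barrier? OrbMol v2 (a neural network potential) produced both geometries and energies. Here, values are gas-phase electronic energy, counted from the partners' complex, except where stated. The step has a barrier that comes to 13.2 kcal/mol. One starting conformer underlies the barrier. The potential approximates ωB97M-V with def2-TZVPD.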